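`CC(=O)[N-:4][N+:1](C)=[CH2:6].c1ccc([C:7]#[CH:8])nc1>>CC(=O)[N:4]1[N:1](C)[CH2:6][C:7](c2ccccn2)=[CH:8]1`

`CC(=O)[N-:4][N+:1](C)=[CH2:6].CC(C)[C:7]#[CH:8]>>CC(=O)[N:4]1[N:1](C)[CH2:6][C:7](C(C)C)=[CH:8]1`

One class holds both reactions shown: taken from left to right as drawn, either one is a 1,3-dipolar cycloaddition of an azomethine imine to an alkyne.

Both reactions have the same molecule on the left-hand side. Its acetyl group sits on N4, which bears a formal negative charge and is bonded to N1. N1 bears a formal positive charge and a methyl group, and a double bond joins it to C6, a methylene end. Beside this molecule stands a terminal alkyne with the triple bond C7-C8. C8 carries a hydrogen, and C7 carries the group that differs. In the 2-pyridyl member this is a pyridine ring, joined through the ring carbon next to the ring nitrogen; in the isopropyl member it is an isopropyl group, joined through its central carbon.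

On the right-hand side of each reaction stands one molecule with a five-membered ring. The ring runs N1, C6, C7, C8, N4 and back to N1. It has two bonds that the left-hand side lacks: C6-C7 and N4-C8. No pair of bonded atoms comes apart. C6-N1 drops to a single bond, C7-C8 is drawn as a double bond on the right-hand side, and the formal charges on N4 and N1 are gone.

The changed group sits directly on C7 on both sides: at one end of the triple bond on the left, on a ring atom on the right. C7 is an atom whose bonds change, as an end of both C6-C7 and C7-C8. The other new bond, N4-C8, sits on the neighbouring atom C8.

The four numbers rest on the structures optimised in the gas phase; both reaction energies are defined alike: the difference between the separate, relaxed molecules of the two sides, with the left-hand side subtracted; lower means more negative or less positive, and a lower member is named only where the two differ by more than 1.0 kcal/mol; what is compared throughout is the electronic reaction energy at B3LYP-D3(BJ)/def2-SVP.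

For the reaction energy in the gas phase the calculation returns -70.9 kcal/mol for the 2-pyridyl member and -64.0 kcal/mol for the isopropyl member: the 2-pyridyl member is lower in reaction energy by 6.9 kcal/mol.

The 2-pyridyl member has a reaction energy of -65.4 kcal/mol in a conductor-like polarizable continuum model of acetonitrile, the isopropyl member one of -59.8 kcal/mol; the 2-pyridyl member's reaction energy is the lower of the two, by 5.6 kcal/mol.

Subtracting the 2-pyridyl member's reaction energy from the isopropyl member's gives the energy of a formal exchange: the isopropyl member's reaction forwards, the 2-pyridyl member's backwards.

The 2-pyridyl member's reaction energy shifts by +5.5 kcal/mol between the gas phase and the conductor-like model of acetonitrile; the isopropyl member's shifts by +4.2 kcal/mol; the difference was +6.9 kcal/mol and becomes +5.6 kcal/mol: a change of 1.3 kcal/mol.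

The count for this class covers 263 pairs built from 257 reactions: the median shift of a reaction energy is 5.7 kcal/mol in size, the median change of a difference 0.6 kcal/mol; eight in ten differences change by 1.3 kcal/mol or less; ranking is possible in the gas phase for 197 pairs: in the conductor-like model of acetonitrile the ranking comes out the same in 179, opposite in none, too close to call in 18; the pairs counted for the class include this pair.

Looking ahead to the next pair of this class, no correction is applied: the difference in the gas phase is taken over in the conductor-like model of acetonitrile, and eight times out of ten that misses by 1.3 kcal/mol or less; the ranking is kept in 179 of 197 ranked pairs; single reaction energies are shifted at least twice as much, 5.7 kcal/mol against 0.6 kcal/mol in the median; what is measured is the change of medium, not the error of the continuum model.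

Carried over unchanged, this pair's difference would be off by 1.3 kcal/mol, within the 1.3 kcal/mol allowed; the ranking is the same both times: the 2-pyridyl member lies lower in the gas phase and in the conductor-like model of acetonitrile.

How often such an estimate holds was counted on some computed cases of the class; for further cases it may hold less often.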